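Let us start with what the forecaster could see, and what not. It had the two drawn molecules, the product, the bonds that change, and the question. It saw no energy, no length and no bond order from the calculation. Here are the molecules on the board: partner A is `N#C[C:6]1=[CH:4]C[CH:7]=[CH:3]1`, which bears C3, C4, C6 and C7, and partner B is `[CH2:5]=[CH:8]C#N`, which bears C5 and C8. Partner A is a five-membered ring with two double bonds, a methylene group and a cyano group on C6. Partner B is an alkene with a cyano group on C8 and a methylene end at C5. In the product C4 is joined to C8 and C7 is joined to C5, so a bicyclic skeleton with a methylene bridge results. The whole change reads `N#C[C:6]1=[CH:4]C[CH:7]=[CH:3]1.N#C[CH:8]=[CH2:5]>>N#C[C:6]1=[CH:3][C@H:7]2C[C@@H:4]1[C@@H:8](C#N)[CH2:5]2`.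

Now the reasoning from the structures alone. The forecaster reasoned that the cyano group on C8 pulls electron density out of the alkene and should make it reactive toward the four-carbon unit. It reasoned that the ring keeps that unit fixed in the reactive arrangement, so the climb should be an easy one to begin with. The forecaster thought the cyano group on C6 would work against this, since it should deplete partner A as a donor toward an already depleted alkene. The barrier was therefore expected to lie somewhat above that of the parent ring without the cyano group.

On the two new bonds, the forecaster expected unequal lengths. It reasoned that C4-C8 would be the longer contact because C8 carries the cyano group, while C7-C5 would be the shorter one because C5 is the plain methylene end. The forecaster argued that the cyano group on C6, next to C4, should push the same way by spreading out the charge that would develop at C4, but this premise is mistaken: C6 would be the middle carbon of the developing allyl unit, so that charge could spread to C3 but not into the cyano group. The forecaster judged that both contacts would still be remote from single-bond length and that the partners would still look like the isolated molecules, so it expected an early transition state.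

We turn to the optimised saddle point, where the reacting atoms form a ring of six atoms in the endo shape, and the path runs in one stage. We take the contact at the substituted carbon of partner B, and the structure has C4-C8 at 2.33 Å at the transition state. For that distance, the forecast of 2.40 Å for C4-C8 was 0.07 Å too long, which counts as a hit. At the methylene end we find C7-C5 at 2.14 Å. The forecast of 2.18 Å for C7-C5 was 0.04 Å too long, which counts as a hit.

How far have the bonds come in terms of bond order? A word on definitions: charges are IAO charges and bond orders are Wiberg bond orders in the IAO basis, at B3LYP-D3(BJ)/def2-SVP. In these terms C4-C8 has covered 33% of the way to its product bond order at the transition state, and C7-C5 has covered 43% of the way to its product bond order. For the pair, the two forming bonds have made 38% of their change in bond order on average. Where the saddle point sits on the path: the blind forecast that the transition state would be early holds: the transition state is early.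

That leaves the height of the climb. We fix the convention: what follows is electronic energy at ωB97M-V/def2-TZVP on geometries from B3LYP-D3(BJ)/def2-SVP in the gas phase wherever nothing else is named, with each barrier counted from the separated molecules. On the geometry level itself we can split the climb into parts, and the 16.2 kcal/mol of electronic energy to distort partner A, the 9.2 kcal/mol of electronic energy to distort partner B and the electronic interaction energy of -14.1 kcal/mol between them add up to the barrier of 11.3 kcal/mol in electronic energy above the separated molecules at B3LYP-D3(BJ)/def2-SVP in the gas phase. With the single-point energy, the calculation arrives at a barrier in electronic energy above the separated molecules at ωB97M-V/def2-TZVP//B3LYP-D3(BJ)/def2-SVP in the gas phase that comes to 16.8 kcal/mol. As to the height, the blind forecast of 18.0 kcal/mol for the barrier in electronic energy above the separated molecules at ωB97M-V/def2-TZVP//B3LYP-D3(BJ)/def2-SVP in the gas phase was 1.2 kcal/mol too high, which counts as a hit.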